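Student: Which bonds change in this step, and what is each molecule on the two sides: `COC(OC)[C@:5]1(C(F)(F)F)[CH2:7][C:1](=O)[O:3]1>>COC(OC)[C:5](C(F)(F)F)=[CH2:7].O=[C:1]=[O:3]`?

Tutor: Start with the groups on the reacting atoms, as drawn. C5 carries a trifluoromethyl group and a dimethoxymethyl group, and C7 is a methylene carbon. The step drawn here, read from left to right, is a loss of carbon dioxide from a beta-lactone ([2+2] cycloreversion to an alkene). The left side is one molecule, `COC(OC)[C@:5]1(C(F)(F)F)[CH2:7][C:1](=O)[O:3]1`, with a single ring of four atoms: three carbons and one oxygen, with a carbonyl oxygen outside the ring. In that ring, C1 is the carbonyl carbon, joined to O3 on one side and to C7 on the other, and O3 is also joined to C5. The right side is two molecules. One is `[CH2:7]=[C:5](C(OC)OC)C(F)(F)F`, an alkene whose methylene end is C7. The other is `O=[C:1]=[O:3]`, carbon dioxide, built from C1, O3 and the carbonyl oxygen of the ring. Two bonds break: C7-C1 and C5-O3. The ring is gone on the product side. No bond appears between atoms that were unconnected in the reactant. C7-C5 rises to a double bond, which is the alkene of the first product. O3-C1 rises to a double bond, the second one at C1. C5 is a stereocentre in the reactant and an alkene carbon in the product.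

The geometries, the harmonic frequencies and the energies all come from one level, B3LYP-D3(BJ)/def2-SVP in the gas phase; throughout this class one molecule becomes two; the two reaction energies told here are taken between the separate, relaxed molecules of the two sides, as the product side's energy less the reactant side's; free energies are for ideal gases at 298.15 K, each species at 1 atm. A correction of -13.2 kcal/mol leads from this step's reaction energy of -8.6 kcal/mol in electronic energy to -21.8 kcal/mol in free energy. One molecule ends as two, so vibration has turned into free motion: the entropy term alone comes to -11.8 kcal/mol; the remaining -1.4 kcal/mol of the correction comes from zero-point energy and thermal enthalpy. Whatever the class, over 8,144 computed steps in which one molecule becomes two, the largest with 24 non-hydrogen atoms, the correction has a median of -15.1 kcal/mol, and four in five lie between -17.1 kcal/mol and -13.3 kcal/mol; a step of an unknown class can go by this: take 15.1 kcal/mol off its electronic reaction energy, give or take 2.0 kcal/mol. The margin is too narrow for some kinds of splitting, though, which take off about 18 kcal/mol. The 172 steps counted for this class have their median correction at -13.4 kcal/mol, and four in five of the corrections lie between -14.3 kcal/mol and -13.1 kcal/mol; the step told here stands inside that range. The reaction energy in free energy of a further step of this class is estimated by its electronic reaction energy less 13.4 kcal/mol, the margin being 0.9 kcal/mol, as far as that range reaches from the median; the two margins come from how far the corrections scatter; the error of the level itself is in neither. On this step, by the count of molecules alone, -8.6 kcal/mol less 15.1 kcal/mol gives -23.7 kcal/mol, 1.9 kcal/mol from the computed -21.8 kcal/mol: inside the count's margin of 2.0 kcal/mol. The class's rule yields -8.6 kcal/mol less 13.4 kcal/mol, that is -22.0 kcal/mol, and leaves 0.2 kcal/mol to the computed -21.8 kcal/mol: inside the class's margin of 0.9 kcal/mol; on this step the class's rule is the closer of the two.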